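Notes to self on the hydroxyl shift in `C[C:9](C)(/[N:8]=[NH+:1]\[CH-:3]O)[OH:4]`, which ends as `C[C:9](C)=[N:8][NH:1][CH:3](O)[OH:4]`.

What the drawings show. C9 is a quaternary carbon: two methyl groups, the hydroxyl oxygen O4, and N8. N8 is drawn with a double bond to N1, and N1 carries a hydrogen and the formal positive charge. N1 is bonded to C3, which carries the formal negative charge, one hydrogen and a hydroxyl group of its own. So the chain runs O4, C9, N8, N1, C3, and the two ends of that chain are O4 and C3.

In the product, O4 sits on C3. C3 now holds two hydroxyl groups, a hydrogen and N1, and no formal charges are left anywhere. C9 keeps its two methyl groups and is drawn with a double bond to N8, while N8 and N1 are joined by a single bond. Reading the bookkeeping off the two drawings: C3-O4 forms, C9-O4 breaks, and C9-N8 rises to a double bond. The hydroxyl group moves as a whole; its hydrogen stays on O4 in both drawings.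

At the transition state the reacting atoms form a ring of five atoms, which is just the chain above closed by the contact between O4 and C3.

Questions to carry along the path. Does the transfer pass through a resting point, or is it a single pass? Where on the path does the top lie? How high is it? Where does O4 stand between its two carbons once the top is passed, and what is left of the old bond near the product end?

Conventions, so I do not mix things up later: energies are given in electronic energy at B3LYP-D3(BJ)/def2-SVP in the gas phase, unless something else is named, and a barrier is counted from the minimum at the reactant end of the path; bond orders are Wiberg bond orders in the IAO basis.

On the shape of the profile, the path runs in one stage. On the location of the top, the transition state comes at 36% of the stretch of the path in which the bonds change, and judged by how far the bond changes have come, the transition state is central.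

Now the height. The optimised path has a 34.0 kcal/mol barrier in electronic energy above the minimum at the reactant end of the path at B3LYP-D3(BJ)/def2-SVP in the gas phase. A single-point check on the same geometries yields a 32.5 kcal/mol barrier in electronic energy above the minimum at the reactant end of the path at ωB97M-V/def2-TZVP//B3LYP-D3(BJ)/def2-SVP in the gas phase.

For each of the two bonds to O4 there is a marker of progress worth noting down. C9-O4 is half changed at 34% of the stretch of the path in which the bonds change. C3-O4 is half changed at 54% of that stretch.

Next, a look at the molecule beyond the top, where the thing to check is how O4 is placed relative to C9 and C3: at 51% of the stretch of the path in which the bonds change the electronic energy at B3LYP-D3(BJ)/def2-SVP in the gas phase is 30.9 kcal/mol above the minimum at the reactant end of the path, with C3-O4 at 2.02 Å (bond order 0.45), C9-O4 at 2.04 Å (0.24).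

The remaining thing to look at is the product end of the stretch. There the interest is in the distance from O4 to its new carbon, in whatever bond order remains toward C9, and in where the energy stands relative to the starting minimum: at 96% of that stretch the energy is -2.9 kcal/mol, with C3-O4 at 1.56 Å (bond order 0.86), C9-O4 at 2.34 Å (0.03).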